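Which bonds change in the step `C(C[CH:7]=[O:2])O[CH3:4]>>C1C[C@@H:7]([OH:2])[CH2:4]O1`, and how is its barrier corrected? At the saddle point the reacting atoms C7, O2, H4 and C4 form a ring of four atoms. The steps of one class all share one pattern of changing bonds between the same elements; in this step a carbon-carbon bond forms, a hydrogen-oxygen bond forms, a carbon-hydrogen bond breaks and a carbon-oxygen double bond becomes a single bond; the members are steps that start from one molecule, taken from two public data sets and computed anew. Of a structure only the changing bonds, and which of them have an atom in common, decide on membership; 10 non-hydrogen atoms is the largest member's size. The reactant is an open-chain aldehyde with a methyl ether at its other end. Its carbonyl carbon C7 bears one hydrogen and a double bond to O2; two methylene carbons link C7 to the ether oxygen, and that oxygen bears the methyl carbon C4, with H4 as one of its three hydrogens. The molecule as drawn has no ring and no formal charge. The C4-H4 bond breaks and the O2-H4 bond forms, and the hydrogen H4 ends up on the carbonyl oxygen. The C7-O2 bond drops to a single bond, and the C4-C7 bond forms between the two ends of the chain. The product is a five-membered cyclic ether with the new C4-C7 bond in its ring; C7 now bears a hydroxyl group and one hydrogen, as a stereocentre in the drawing, and C4 has become a methylene carbon bonded to the ring oxygen. B3LYP-D3(BJ)/def2-SVP, gas phase, for energies, geometries and harmonic frequencies alike; in this class one molecule passes through the saddle point, and both barriers count from the minimum at the reactant end of the path. Vibrations keep half a quantum each even at absolute zero: the zero-point energy; its change on the way to the saddle point goes into the barrier. This step has an electronic barrier of 79.0 kcal/mol; with zero-point energy it stands at 76.2 kcal/mol: a correction of -2.8 kcal/mol. In the 96 steps counted for this class the median correction is -3.5 kcal/mol, four in five from -4.5 kcal/mol to -2.6 kcal/mol; this step's correction lies inside that range. An estimate for a further step of the class: its electronic barrier with 3.5 kcal/mol taken off, give or take 1.0 kcal/mol; at least four counted steps in five bear that out. Here: 79.0 kcal/mol less 3.5 kcal/mol leaves 75.5 kcal/mol, against 76.2 kcal/mol computed: 0.7 kcal/mol apart, inside the margin.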